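Notes to self on this step, starting from the drawing. The two reactants are `C[C:9](O)=[O:2]` and `O=[C:3]([NH2:6])[CH3:5]`. In the acid, C9 carries a methyl group, a hydroxyl group and the doubly bonded O2. In the amide, C3 carries its own carbonyl oxygen, the methyl carbon C5 and the nitrogen N6, and N6 holds H6 plus one further hydrogen. The products are `O=[C:3]=[NH:6]` and `C[C:9](O)([OH:2])[CH3:5]`.

Reading the changes off the structures: the methyl carbon C5 leaves C3 and ends up on C9, so C5-C3 breaks and C9-C5 forms. H6 leaves the nitrogen and ends up on the oxygen, so N6-H6 breaks and O2-H6 forms. Left over on the amide side, C3-N6 rises to a double bond. On the acid side, C9-O2 drops to a single bond, and C9 ends up with two methyl groups and two hydroxyl groups. At the saddle point the reacting atoms form a ring of six atoms: H6, O2, C9, C5, C3 and N6.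

The saddle point and the minima on both sides were optimised at B3LYP-D3(BJ)/def2-SVP; the other levels are single points on those structures. Convention for the energies: what follows is electronic energy at B3LYP-D3(BJ)/def2-SVP in the gas phase wherever nothing else is named, with each barrier counted from the separated molecules.

Questions I want answered. What does a change of level do to the barrier of this one step? How high is the barrier at each level? What is the reaction energy at each level?

Shifts, starting with the level whose name differs only in the dispersion term: going from B3LYP-D3(BJ)/def2-SVP to B3LYP/def2-SVP//B3LYP-D3(BJ)/def2-SVP, in electronic energy in the gas phase, raises the barrier, counted from the separated molecules, by 6.4 kcal/mol. For the other level, going from B3LYP-D3(BJ)/def2-SVP to M06-2X/def2-TZVP//B3LYP-D3(BJ)/def2-SVP, in electronic energy in the gas phase, raises the barrier, counted from the separated molecules, by 4.4 kcal/mol.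

Now the barriers themselves in the same order. At the geometry's own level the methyl and hydrogen transfer has a barrier of 78.2 kcal/mol in electronic energy above the separated molecules at B3LYP-D3(BJ)/def2-SVP in the gas phase. The next single point yields a barrier of 84.7 kcal/mol in electronic energy above the separated molecules at B3LYP/def2-SVP//B3LYP-D3(BJ)/def2-SVP in the gas phase. The remaining single point yields a barrier of 82.6 kcal/mol in electronic energy above the separated molecules at M06-2X/def2-TZVP//B3LYP-D3(BJ)/def2-SVP in the gas phase.

Reaction energies, kept apart from the barriers. The geometry's own level has a reaction energy in electronic energy between the separate, relaxed molecules of the two sides at B3LYP-D3(BJ)/def2-SVP in the gas phase that comes to 20.8 kcal/mol. Next comes a reaction energy in electronic energy between the separate, relaxed molecules of the two sides at B3LYP/def2-SVP//B3LYP-D3(BJ)/def2-SVP in the gas phase that comes to 21.7 kcal/mol. The remaining entry is a reaction energy in electronic energy between the separate, relaxed molecules of the two sides at M06-2X/def2-TZVP//B3LYP-D3(BJ)/def2-SVP in the gas phase that comes to 16.7 kcal/mol.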